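How high is the barrier of the step `C=C[C:6]#[N+:5][O-:7].C[CH:9]=[O:8]>>C=C[C:6]1=[N:5][O:7][C@@H:9](C)[O:8]1`, and how far does that number differ from level to level on one set of geometries?

C6-O8 and O7-C9 are the two bonds that have to form. O8-C9 drops to a single bond, and C6-N5, a triple bond on the left, stands as a double bond on the right. The product holds a ring of five atoms, C6, N5, O7, C9 and O8, with a methyl group on C9 and the vinyl group on C6. The step drawn here, read from left to right, is a 1,3-dipolar cycloaddition of a nitrile oxide to a carbonyl group. At the saddle point the reacting atoms form a ring of five atoms.

The saddle point and the minima on both sides were optimised at B3LYP-D3(BJ)/def2-SVP, and each other level named here is a single point on those geometries. What is the barrier at the level of the geometries, and what is the reaction energy? What shift does each other level bring?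

The setting, unless another is named: electronic energy, B3LYP-D3(BJ)/def2-SVP, the gas phase, with a barrier measured from the separated molecules. The calculation gives a barrier of 8.4 kcal/mol at B3LYP-D3(BJ)/def2-SVP in the gas phase, in electronic energy, above the separated molecules. For the step as a whole the computed value is a reaction energy of -34.9 kcal/mol at B3LYP-D3(BJ)/def2-SVP in the gas phase, in electronic energy, between the separate, relaxed molecules of the two sides.

Three levels that share one basis set come next. The first of them yields a barrier of 11.6 kcal/mol at B3LYP/6-31G(d)//B3LYP-D3(BJ)/def2-SVP in the gas phase, in electronic energy, above the separated molecules. Put as a shift, in electronic energy in the gas phase, the change from B3LYP-D3(BJ)/def2-SVP to B3LYP/6-31G(d)//B3LYP-D3(BJ)/def2-SVP raises the barrier, counted from the separated molecules, by 3.2 kcal/mol, and the step comes to a reaction energy of -34.3 kcal/mol at B3LYP/6-31G(d)//B3LYP-D3(BJ)/def2-SVP in the gas phase, in electronic energy, between the separate, relaxed molecules of the two sides.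

The second of the three yields a barrier of 6.8 kcal/mol at B3LYP-D3(BJ)/6-31G(d)//B3LYP-D3(BJ)/def2-SVP in the gas phase, in electronic energy, above the separated molecules. Here in electronic energy in the gas phase, the change from B3LYP-D3(BJ)/def2-SVP to B3LYP-D3(BJ)/6-31G(d)//B3LYP-D3(BJ)/def2-SVP lowers the barrier, counted from the separated molecules, by 1.6 kcal/mol, and the step comes to a reaction energy of -38.5 kcal/mol at B3LYP-D3(BJ)/6-31G(d)//B3LYP-D3(BJ)/def2-SVP in the gas phase, in electronic energy, between the separate, relaxed molecules of the two sides.

The third brings in another functional and yields a barrier of 10.2 kcal/mol at M06-2X/6-31G(d)//B3LYP-D3(BJ)/def2-SVP in the gas phase, in electronic energy, above the separated molecules. For this one in electronic energy in the gas phase, the change from B3LYP-D3(BJ)/def2-SVP to M06-2X/6-31G(d)//B3LYP-D3(BJ)/def2-SVP raises the barrier, counted from the separated molecules, by 1.8 kcal/mol, and the step comes to a reaction energy of -46.5 kcal/mol at M06-2X/6-31G(d)//B3LYP-D3(BJ)/def2-SVP in the gas phase, in electronic energy, between the separate, relaxed molecules of the two sides.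

Two levels remain, and they share a second basis set. The first of this pair keeps the functional of the third level and yields a barrier of 13.4 kcal/mol at M06-2X/def2-TZVP//B3LYP-D3(BJ)/def2-SVP in the gas phase, in electronic energy, above the separated molecules. Put as a shift, in electronic energy in the gas phase, the change from B3LYP-D3(BJ)/def2-SVP to M06-2X/def2-TZVP//B3LYP-D3(BJ)/def2-SVP raises the barrier, counted from the separated molecules, by 5.0 kcal/mol, and the step comes to a reaction energy of -40.4 kcal/mol at M06-2X/def2-TZVP//B3LYP-D3(BJ)/def2-SVP in the gas phase, in electronic energy, between the separate, relaxed molecules of the two sides.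

The final level brings in one functional more and yields a barrier of 10.4 kcal/mol at ωB97M-V/def2-TZVP//B3LYP-D3(BJ)/def2-SVP in the gas phase, in electronic energy, above the separated molecules. For this last one in electronic energy in the gas phase, the change from B3LYP-D3(BJ)/def2-SVP to ωB97M-V/def2-TZVP//B3LYP-D3(BJ)/def2-SVP raises the barrier, counted from the separated molecules, by 2.0 kcal/mol, and the step comes to a reaction energy of -42.1 kcal/mol at ωB97M-V/def2-TZVP//B3LYP-D3(BJ)/def2-SVP in the gas phase, in electronic energy, between the separate, relaxed molecules of the two sides.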